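The bonds you have to make come straight off the drawing: `COC[N:7]=[N+:8]=[N-:6].COC[C:2]#[CH:5]>>COC[n:7]1[n:8][n:6][c:2](COC)[cH:5]1`. N7-C5 forms, and N6-C2 forms. Neither molecule loses an atom, and no bond has to break outright: N8-N6 and C5-C2 remain, as ring bonds. Read the substituents too: N7 carries a methoxymethyl group, C2 carries one as well, and C5 carries the hydrogen. The product holds a ring of five atoms, three nitrogens and two carbons.

The step drawn here, read from left to right, is a 1,3-dipolar cycloaddition of an azide to an alkyne.

How high is the barrier of this step? And when you say "the barrier", which number do you mean? You are looking at one saddle point and several correct numbers, so let us take them in order.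

Unless the sentence names something else, read every energy as electronic energy at ωB97M-V/def2-TZVP on geometries from B3LYP-D3(BJ)/def2-SVP in the gas phase and every barrier as measured from the separated molecules. On that footing, the climb comes out as a 17.9 kcal/mol barrier in electronic energy above the separated molecules at ωB97M-V/def2-TZVP//B3LYP-D3(BJ)/def2-SVP in the gas phase.

Now change the kind of energy. What about zero-point energy? With it you have an 18.6 kcal/mol barrier in electronic energy with zero-point energy above the separated molecules at ωB97M-V/def2-TZVP//B3LYP-D3(BJ)/def2-SVP in the gas phase. Beside that, at B3LYP-D3(BJ)/def2-SVP in the gas phase, electronic energy with zero-point energy in place of electronic energy moves the barrier, counted from the separated molecules, by 0.7 kcal/mol: the two values count as about the same. Next comes enthalpy, with an 18.2 kcal/mol barrier in enthalpy above the separated molecules at ωB97M-V/def2-TZVP//B3LYP-D3(BJ)/def2-SVP in the gas phase. Alongside it, at B3LYP-D3(BJ)/def2-SVP in the gas phase, enthalpy in place of electronic energy moves the barrier, counted from the separated molecules, by 0.3 kcal/mol: the two values count as about the same.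

And free energy? The calculation arrives at a 30.6 kcal/mol barrier in free energy (harmonic, 1 atm) above the separated molecules at ωB97M-V/def2-TZVP//B3LYP-D3(BJ)/def2-SVP in the gas phase. For comparison, at B3LYP-D3(BJ)/def2-SVP in the gas phase, free energy (harmonic, 1 atm) in place of electronic energy raises the barrier, counted from the separated molecules, by 12.7 kcal/mol.

What do you do with the soft vibrations? The treatment of low modes after Grimme places each vibration's entropy between that of a harmonic oscillator and that of a free rotor, the softer the vibration the closer to the rotor, while zero-point energy and enthalpy stay harmonic. With it you reach a 31.6 kcal/mol barrier in free energy (low modes after Grimme, 1 atm) above the separated molecules at ωB97M-V/def2-TZVP//B3LYP-D3(BJ)/def2-SVP in the gas phase. Again for comparison, at B3LYP-D3(BJ)/def2-SVP in the gas phase, free energy (low modes after Grimme, 1 atm) in place of electronic energy raises the barrier, counted from the separated molecules, by 13.7 kcal/mol.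

Now switch the standard state. The harmonic treatment then gives a 28.8 kcal/mol barrier in free energy (harmonic, 1 M) above the separated molecules at ωB97M-V/def2-TZVP//B3LYP-D3(BJ)/def2-SVP in the gas phase. Next to it, at B3LYP-D3(BJ)/def2-SVP in the gas phase, free energy (harmonic, 1 M) in place of electronic energy raises the barrier, counted from the separated molecules, by 10.9 kcal/mol. The low modes after Grimme give a 29.7 kcal/mol barrier in free energy (low modes after Grimme, 1 M) above the separated molecules at ωB97M-V/def2-TZVP//B3LYP-D3(BJ)/def2-SVP in the gas phase. In the same comparison, at B3LYP-D3(BJ)/def2-SVP in the gas phase, free energy (low modes after Grimme, 1 M) in place of electronic energy raises the barrier, counted from the separated molecules, by 11.8 kcal/mol.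

What happens if you hold the geometries and change the level? Keeping the structures of the saddle point and of the minima on both sides as B3LYP-D3(BJ)/def2-SVP gave them, the barrier in electronic energy above the separated molecules in the gas phase is 12.2 kcal/mol at B3LYP-D3(BJ)/def2-SVP, 17.7 kcal/mol at M06-2X/6-311+G(d,p), 20.3 kcal/mol at M06-2X/def2-TZVP, 15.9 kcal/mol at ωB97X-D/def2-SVP and 17.9 kcal/mol at ωB97M-V/def2-TZVP. Take the levels one at a time against the level of the geometries. To begin with, from B3LYP-D3(BJ)/def2-SVP to ωB97X-D/def2-SVP//B3LYP-D3(BJ)/def2-SVP the barrier, counted from the separated molecules, rises by 3.7 kcal/mol; both barriers are in electronic energy in the gas phase. Next, from B3LYP-D3(BJ)/def2-SVP to M06-2X/6-311+G(d,p)//B3LYP-D3(BJ)/def2-SVP the barrier, counted from the separated molecules, rises by 5.5 kcal/mol; both barriers are in electronic energy in the gas phase. Finally, from B3LYP-D3(BJ)/def2-SVP to M06-2X/def2-TZVP//B3LYP-D3(BJ)/def2-SVP the barrier, counted from the separated molecules, rises by 8.1 kcal/mol; both barriers are in electronic energy in the gas phase.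

And the medium? Going from the gas phase to a conductor-like polarizable continuum model of acetonitrile at B3LYP-D3(BJ)/def2-SVP, in electronic energy, raises the barrier, counted from the separated molecules, by 1.8 kcal/mol. The second case is this one: going from the gas phase to the SMD (solvation model based on density) continuum model of acetonitrile at B3LYP-D3(BJ)/def2-SVP, in electronic energy, moves the barrier, counted from the separated molecules, by 0.5 kcal/mol: the two values count as about the same. The third case is this one: going from the gas phase to the SMD (solvation model based on density) continuum model of toluene at B3LYP-D3(BJ)/def2-SVP, in electronic energy, moves the barrier, counted from the separated molecules, by 0.4 kcal/mol: the two values count as about the same.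

Where does the step lead? The step has a reaction energy of -66.7 kcal/mol in electronic energy between the minima at the two ends of the path at B3LYP-D3(BJ)/def2-SVP in the gas phase. It also has a reaction energy of -69.2 kcal/mol in electronic energy between the minima at the two ends of the path at ωB97M-V/def2-TZVP//B3LYP-D3(BJ)/def2-SVP in the gas phase.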